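Four bonds change in `COc1ccc([C:7]2=[CH:2][C@H:5](C)[O:8]2)cc1>>COc1ccc([C:7](/[CH:2]=[CH:5]/C)=[O:8])cc1`. O8-C5 breaks, O8-C7 rises to a double bond, C2-C5 rises to a double bond, and C7-C2 drops to a single bond. The reactant holds a four-membered ring of one oxygen and three carbons, with the methoxy-substituted aryl group on one ring carbon and a methyl group on another. In the product this ring is open: a carbonyl group carries the aryl group, and a carbon-carbon double bond carries the methyl group. The step drawn here, read from left to right, is a four-electron ring opening of a 2H-oxete.

Two questions stand open. How high is the saddle point between these two structures? And how many numbers can be called its barrier, once the kind of energy and the starting point of the count are chosen differently? Unless something else is named, an energy here is an electronic energy at ωB97M-V/def2-TZVP on geometries from B3LYP-D3(BJ)/def2-SVP in the gas phase, and a barrier is counted from the reactant at its lowest located minimum. On that convention, the calculation finds a 25.2 kcal/mol barrier in electronic energy above the reactant at its lowest located minimum at ωB97M-V/def2-TZVP//B3LYP-D3(BJ)/def2-SVP in the gas phase.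

This bare electronic figure is the foot of a ladder of kinds of energy. The first rung brings in the zero-point energy, and there the saddle point stands at a 23.3 kcal/mol barrier in electronic energy with zero-point energy above the reactant at its lowest located minimum at ωB97M-V/def2-TZVP//B3LYP-D3(BJ)/def2-SVP in the gas phase. The heat taken up at constant pressure in reaching the saddle point is the quantity that comes next. That quantity is the enthalpy of activation, and it comes to a 23.5 kcal/mol barrier in enthalpy above the reactant at its lowest located minimum at ωB97M-V/def2-TZVP//B3LYP-D3(BJ)/def2-SVP in the gas phase. In free energy the saddle point stands at a 23.0 kcal/mol barrier in free energy (harmonic, 1 atm) above the reactant at its lowest located minimum at ωB97M-V/def2-TZVP//B3LYP-D3(BJ)/def2-SVP in the gas phase. Going from electronic energy to free energy (harmonic, 1 atm) at B3LYP-D3(BJ)/def2-SVP in the gas phase lowers the barrier, counted from the reactant at its lowest located minimum, by 2.2 kcal/mol. The low modes are the next setting, and their treatment gives a 23.1 kcal/mol barrier in free energy (low modes after Grimme, 1 atm) above the reactant at its lowest located minimum at ωB97M-V/def2-TZVP//B3LYP-D3(BJ)/def2-SVP in the gas phase. The standard state comes last, with a 23.0 kcal/mol barrier in free energy (harmonic, 1 M) above the reactant at its lowest located minimum at ωB97M-V/def2-TZVP//B3LYP-D3(BJ)/def2-SVP in the gas phase and a 23.1 kcal/mol barrier in free energy (low modes after Grimme, 1 M) above the reactant at its lowest located minimum at ωB97M-V/def2-TZVP//B3LYP-D3(BJ)/def2-SVP in the gas phase.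

From where is each of these counted? The drawn step starts from one molecule. The reactant end of the path offers a starting point of its own, and from it the calculation arrives at a 25.2 kcal/mol barrier in electronic energy above the minimum at the reactant end of the path at ωB97M-V/def2-TZVP//B3LYP-D3(BJ)/def2-SVP in the gas phase.

Where does the step lead? The step has a reaction energy of -27.3 kcal/mol in electronic energy between the minima at the two ends of the path at B3LYP-D3(BJ)/def2-SVP in the gas phase. The same step has a reaction energy of -23.5 kcal/mol in electronic energy between the minima at the two ends of the path at ωB97M-V/def2-TZVP//B3LYP-D3(BJ)/def2-SVP in the gas phase.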